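Which bonds change in `CO[C:4]1=[CH:9][C@:5](C)([C:6](C)=O)[CH:1]=[CH:8]1>>CO[C:4]1=[CH:8][CH:1]=[C:5](C)[C@H:9]1[C:6](C)=O`, and what does each reacting atom bear on either side of the arrow?

The bond C6-C9 has to be made and the bond C6-C5 has to be broken. The step drawn here, read from left to right, is a [1,5]-sigmatropic shift of an acyl group around a cyclopentadiene ring.

Let us take the left-hand structure slowly, atom by atom. It is a single ring of five carbons, and reading round it you meet C4, C9, C5, C1 and C8, with C8 joined back to C4. Two double bonds stand in that ring, C9-C4 and C8-C1, and the single bond C4-C8 links them. Three of the ring atoms bear one hydrogen each: C9, C1 and C8. C4 bears a methoxy group through its oxygen. C5 is the one ring atom in no double bond: it is a stereocentre with four carbon neighbours, namely C9, C1, a methyl group and C6. C6 is the carbonyl carbon of an acetyl group, so it bears an oxygen by a double bond and a methyl group of its own, and its fourth bond is C6-C5.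

Now count what the arrow asks for. C6 keeps its oxygen and its methyl group and changes one neighbour: C6-C5 breaks and C6-C9 forms. C9 and C5 are ring neighbours, so the acetyl group ends up on the adjacent ring atom. Four ring bonds change order in the same step. C9-C4 drops to a single bond, and C8-C1 drops to a single bond. C4-C8 rises to a double bond, and C5-C1 rises to a double bond. In the product C9 is the stereocentre, bearing one hydrogen and the acetyl group, while C5 bears the methyl group and stands in a double bond.

In this class one molecule passes through the saddle point; level, geometries and harmonic frequencies: B3LYP-D3(BJ)/def2-SVP; an ideal gas, 298.15 K, 1 atm; barriers count from the reactant at its lowest located minimum. From electronic to Gibbs free energy a barrier adds three changes: zero-point energy, thermal enthalpy, and entropy times minus the temperature. A correction of -0.3 kcal/mol leads from 21.4 kcal/mol in electronic energy to 21.1 kcal/mol in free energy. 145 reactions of the class are counted: their median correction is -0.6 kcal/mol, and four of five run from -1.4 kcal/mol to +0.1 kcal/mol; here it lies inside that range. For a further reaction of the class: its electronic barrier less 0.6 kcal/mol, margin 0.8 kcal/mol: enough in at least four of five counted reactions. What the median correction gives here, 20.8 kcal/mol, misses the computed 21.1 kcal/mol by 0.3 kcal/mol: inside the margin.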